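`O[CH:4]=[O:9].C=[C:5](C)[NH:6]N`

The ring in which the bonds change has four atoms at the saddle point of this step, N6, C4, O9 and C5: `O[CH:4]=[O:9].C=[C:5](C)[NH:6]N>>C=[C:5](C)[O:9][CH:4](O)[NH:6]N`.

What happens to the drawn structures? `[O:9]=[CH:4]O` brings C4 with its double bond to O9 and its hydroxyl group. `C=[C:5](C)[NH:6]N` brings C5, which carries a methylene end and a methyl group, and N6, which joins C5 to the second nitrogen. In the product, C5 is bound to O9, and C4 bears O9, the hydroxyl group and N6. Two bonds form, N6-C4 and C5-O9. N6-C5 breaks, and C4-O9 drops to a single bond, all in the same step.

Where do the structures come from? The saddle point and the minima on both sides were optimised at B3LYP-D3(BJ)/def2-SVP in the gas phase. The levels B3LYP/def2-SVP and M06-2X/def2-TZVP are single points on those geometries.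

How high is the barrier at the level of the optimisation? The level is B3LYP-D3(BJ)/def2-SVP in the gas phase and the energies are given in electronic energy, unless something else is named; a barrier is counted from the separated molecules. To reach the saddle point, the two molecules must pass a barrier in electronic energy above the separated molecules at B3LYP-D3(BJ)/def2-SVP in the gas phase that comes to 57.3 kcal/mol.

What do the single points give for the same step? Taking them in turn, the calculation finds a barrier in electronic energy above the separated molecules at B3LYP/def2-SVP//B3LYP-D3(BJ)/def2-SVP in the gas phase that comes to 62.7 kcal/mol. Next comes a barrier in electronic energy above the separated molecules at M06-2X/def2-TZVP//B3LYP-D3(BJ)/def2-SVP in the gas phase that comes to 58.7 kcal/mol.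

How far does each of these barriers stand from the one at the level of the optimisation? Set against B3LYP-D3(BJ)/def2-SVP, B3LYP/def2-SVP//B3LYP-D3(BJ)/def2-SVP raises the barrier, counted from the separated molecules, by 5.4 kcal/mol, both in electronic energy in the gas phase. For the second single point, set against B3LYP-D3(BJ)/def2-SVP, M06-2X/def2-TZVP//B3LYP-D3(BJ)/def2-SVP raises the barrier, counted from the separated molecules, by 1.5 kcal/mol, both in electronic energy in the gas phase.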